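On seeing `[CH2:4]=[CH:6][C@H:8]([O:5][C:9]#[N:2])c1ccccc1` next to `[O:5]=[C:9]=[N:2][CH2:4]/[CH:6]=[CH:8]\c1ccccc1`, the forecaster thought at once of a shift around a ring of six atoms. The drawn structures give the bookkeeping. The cyanate oxygen O5 sits on C8, the carbon that also carries the phenyl ring and the vinyl group. In the product the nitrogen N2 is attached to C4, the former end of the vinyl group. O5-C8 breaks and N2-C4 forms. C8-C6 rises to a double bond, and C6-C4 drops to a single bond. C9-O5 rises to a double bond and N2-C9 drops from a triple to a double bond, so the cyanate group ends up as an isocyanate group.

The forecaster reasoned that C8 is benzylic and allylic at once. It reasoned that stretching the bond from C8 to oxygen would build positive charge there, and that the phenyl ring and the remaining alkene would spread this charge out. The breaking bond was therefore expected to be well stretched at the saddle point. The forecaster judged the nitrogen end of the cyano group to be a weak nucleophile, so the new bond to C4 was expected to be long and only partly made. The forecaster also argued that an isocyanate should be much more stable than a cyanate, and that the step should release a good deal of energy. A shift of that kind should have a saddle point closer to the starting material than to the product, so the forecaster guessed an early transition state. The forecaster thought that the phenyl ring would conjugate with the double bond being made, and that this would help the barrier down. With such a leaving carbon and such a driving force, a moderate barrier was expected.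

Now to the computed structures, starting with the geometry of the ring. The reacting atoms form a ring of six atoms at the saddle point, and the path has a single stage. The optimised saddle point has a single imaginary frequency of 212i cm-1. The oxygen end comes up for inspection here, beginning from an O5-C8 distance of 1.49 Å at the reactant end of the path. The stretched bond shows an O5-C8 distance of 2.05 Å at the transition state. The forecast of 2.05 Å for O5-C8 came out exactly right, which counts as a hit. At the nitrogen end the calculation finds an N2-C4 distance of 2.58 Å. On this distance, the forecast of 2.25 Å for N2-C4 came out 0.33 Å too short. For scale, the finished bond has an N2-C4 distance of 1.44 Å at the product end of the path.

How far have the two bonds come in electronic terms? A word on definitions: bond orders are Wiberg bond orders in the IAO basis and charges are IAO charges, at B3LYP-D3(BJ)/def2-SVP. The saddle point carries a bond order of 0.33 for O5-C8 at the transition state and a bond order of 0.13 for N2-C4. Put as progress, O5-C8 stands at 61% of its change in bond order, and N2-C4 stands at 13% of its change in bond order. The bonds inside the frame can be read the same way, with a bond order of 1.29 for C8-C6 and a bond order of 1.67 for C6-C4. In the cyanate unit there is a bond order of 1.48 for C9-O5 next to a bond order of 2.43 for N2-C9. Across the pair, the two forming and breaking bonds have made 37% of their change in bond order on average. As to where the saddle point lies on the path, the blind forecast that the transition state would be early holds: the transition state is early.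

The heteroatom charges can be followed too. Oxygen goes from O5 with a charge of -0.30 e at the reactant end of the path to O5 with a charge of -0.41 e at the transition state. Nitrogen goes from N2 with a charge of -0.31 e at the reactant end of the path to N2 with a charge of -0.40 e at the transition state.

That leaves the energies, and the convention for them: the level is ωB97M-V/def2-TZVP//B3LYP-D3(BJ)/def2-SVP in the gas phase and the energies are given in electronic energy, unless something else is named; a barrier is counted from the reactant at its lowest located minimum. The balance of the whole step is a reaction energy in electronic energy between the separate, relaxed molecules of the two sides at ωB97M-V/def2-TZVP//B3LYP-D3(BJ)/def2-SVP in the gas phase that comes to -26.9 kcal/mol. The climb to the saddle point is a barrier in electronic energy above the reactant at its lowest located minimum at ωB97M-V/def2-TZVP//B3LYP-D3(BJ)/def2-SVP in the gas phase that comes to 18.1 kcal/mol. The blind forecast of 20.0 kcal/mol for the barrier in electronic energy above the reactant at its lowest located minimum at ωB97M-V/def2-TZVP//B3LYP-D3(BJ)/def2-SVP in the gas phase came out 1.9 kcal/mol too high, which counts as a hit.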